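Trust nothing yet but the drawing: `O=[C:6]=[C:3](F)F.COC(=O)O[C:2]#[C:9]C(F)(F)F>>COC(=O)O[C:2]1=[C:9](C(F)(F)F)[C:3](F)(F)[C:6]1=O`. In the ketene, C6 carries the oxygen and is joined by a double bond to C3, and C3 carries two fluorine atoms. In the alkyne, C2 and C9 share the triple bond. C2 carries an oxygen atom, the link to a methyl carbonate group, and C9 carries the trifluoromethyl group. No hydrogen sits on any of the four reacting carbons.

The step drawn here, read from left to right, is a [2+2] cycloaddition of a ketene with an alkyne to a cyclobutenone.

The drawing tells which bonds must change. Two bonds form, C3-C9 and C6-C2. C3-C6 drops to a single bond. C2-C9 is drawn triple on the left and double on the right. The drawn product holds a four-membered ring. In that ring, C6 keeps its oxygen, C3 keeps both fluorine atoms, C2 keeps the carbonate group and C9 keeps the trifluoromethyl group. The drawing stops there, and the rest has to come from the calculation.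

Two conventions need stating. Energies are given in electronic energy at B3LYP-D3(BJ)/def2-SVP in the gas phase and a barrier is counted from the complex of the two partners, unless something else is named. The bond orders are of Wiberg's kind, in the IAO basis and the charges are IAO charges.

Now to the atoms. How far apart stand C3 and C9, and C6 and C2? 1% of the way along the stretch of the path in which the bonds change, the electronic energy at B3LYP-D3(BJ)/def2-SVP in the gas phase lies 10.6 kcal/mol above the complex of the two partners; C3-C9 measures 2.93 Å (bond order 0.02), C6-C2 measures 2.37 Å (0.09).

Where does the transition state lie? 11% of the stretch of the path in which the bonds change lies before the transition state. Measured by the bonds themselves, how far have the two new ones come there? The two forming bonds have made 20% of their change in bond order at the transition state, on average: by that measure (under 40% early, over 60% late) it is early; where it lies on the way, in per cent of the stretch, is another measure. And how high does the transition state stand? The calculation gives a 13.7 kcal/mol barrier above the complex of the two partners, in electronic energy at B3LYP-D3(BJ)/def2-SVP in the gas phase. Beside it stands a 17.0 kcal/mol barrier above the complex of the two partners, in electronic energy at ωB97M-V/def2-TZVP//B3LYP-D3(BJ)/def2-SVP in the gas phase.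

A sceptic presses on the two new bonds, C6-C2 and C3-C9. Do they change together or one after the other? Along the path C6-C2 changes before C3-C9. And at the transition state itself, which of the two stands further back? At the transition state, C3-C9 is less advanced than C6-C2. By what point of the way has each bond made a good part of its change? C6-C2 has made half of its change by 15% of the stretch of the path in which the bonds change, and C3-C9 has made half of its change by 69% of that stretch. The path runs in two stages through a single transition state, with no minimum between them.

What do C3-C9 and C6-C2 look like further along? 50% of the way along the stretch of the path in which the bonds change, the electronic energy at B3LYP-D3(BJ)/def2-SVP in the gas phase lies 1.2 kcal/mol above the complex of the two partners; C3-C9 measures 2.59 Å (bond order 0.32), C6-C2 measures 1.53 Å (0.83). At 50% of that stretch the path is not yet at its end: the energy there lies 77.5 kcal/mol above the minimum at the product end of the path. The step as a whole carries a -76.3 kcal/mol reaction energy between the minima at the two ends of the path, in electronic energy at B3LYP-D3(BJ)/def2-SVP in the gas phase.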